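`C=CC[N+:1](=[CH2:2])[O-:6].C1CC([CH:8]=[CH2:4])C1`

Two bonds have to be made, C2-C8 and O6-C4, in the reaction `C=CC[N+:1](=[CH2:2])[O-:6].C1CC([CH:8]=[CH2:4])C1>>C=CC[N:1]1[CH2:2][C@H:8](C2CCC2)[CH2:4][O:6]1`. The step drawn here, read from left to right, is a 1,3-dipolar cycloaddition of a nitrone to an alkene.

Read the left-hand side atom by atom. In `C=CC[N+:1](=[CH2:2])[O-:6]` the nitrogen N1 carries a formal positive charge and three substituents: the allyl group, the methylene carbon C2 through a double bond, and the oxygen O6 through a single bond. O6 carries a formal negative charge. C2 and O6 are thus the two ends of the three-atom unit C2, N1, O6. The partner `[CH2:4]=[CH:8]C1CCC1` is an alkene: C8 bears a four-membered ring and one hydrogen, and its double bond runs to the terminal methylene carbon C4.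

The new bonds join the ends of that unit to the ends of the double bond: C2 goes to C8, and O6 goes to C4. In the same step C2-N1 drops to a single bond, and C8-C4 drops to a single bond. N1-O6 is drawn single on both sides. The formal charges on N1 and O6 are gone in `C=CC[N:1]1[CH2:2][C@H:8](C2CCC2)[CH2:4][O:6]1`, where N1, C2, C8, C4 and O6 make up a five-membered ring. The allyl group on N1 keeps its own terminal double bond, which appears unchanged on the right-hand side, and the four-membered ring on C8 also stays as drawn.

Two conventions apply to the numbers that come. For the energies, the setting, unless another is named: electronic energy, B3LYP-D3(BJ)/def2-SVP, the gas phase, with a barrier measured from the complex of the two partners. Likewise, bond orders are Wiberg bond orders in the IAO basis and charges are IAO charges.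

The pairs to watch are C2 with C8 and O6 with C4. How far apart do they stand, and at what energy, at a point on the climb? Once 27% of the stretch of the path in which the bonds change lies behind, the electronic energy at B3LYP-D3(BJ)/def2-SVP in the gas phase has come to 10.5 kcal/mol above the complex of the two partners; C2-C8 measures 2.50 Å (bond order 0.12), O6-C4 measures 2.40 Å (0.12).

Where along this stretch does the transition state lie? The transition state is reached at 53% of the stretch of the path in which the bonds change. Judged by how far the bond changes have come, the transition state is early.

How high is the barrier? The calculation gives a 15.8 kcal/mol barrier in electronic energy above the complex of the two partners at B3LYP-D3(BJ)/def2-SVP in the gas phase, beside an 18.7 kcal/mol barrier in electronic energy above the complex of the two partners at ωB97M-V/def2-TZVP//B3LYP-D3(BJ)/def2-SVP in the gas phase. The path has a single stage.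

What do C2-C8 and O6-C4 measure at the close of the stretch? Once 99% of the stretch of the path in which the bonds change lies behind, the electronic energy at B3LYP-D3(BJ)/def2-SVP in the gas phase has come to 14.5 kcal/mol below the complex of the two partners; C2-C8 measures 1.60 Å (bond order 0.94), O6-C4 measures 1.58 Å (0.88). At 99% of that stretch the path is not yet at its end: the energy there lies 8.2 kcal/mol above the minimum at the product end of the path. The step has a reaction energy that comes to -22.7 kcal/mol in electronic energy between the minima at the two ends of the path at B3LYP-D3(BJ)/def2-SVP in the gas phase. This step's numbers are for its exo transition state.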